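Take the bonds in `C/[CH:8]=[CH:5]/[CH-:9][N+:1](c1cccnc1)=[CH2:7]>>C[C@H:8]1[CH2:7][N:1](c2cccnc2)[CH:9]=[CH:5]1`: C7-C8 has to form, and no bond has to break outright. Three other bonds change as drawn. N1-C7 drops to a single bond, C5-C8 drops to a single bond, and C9-C5 rises to a double bond. As drawn, from left to right, this step is a 1,5-electrocyclisation of a C-vinyl azomethine ylide.

Now look at what sits on the reacting atoms. C7 is a bare methylene end, bonded only to N1. C8 carries a methyl group. N1 carries a pyridine ring, joined through one of that ring's carbons, and as drawn it bears the formal plus charge, while C9 bears the formal minus. C7 and C8 stand at the two ends of the chain through N1, C9 and C5, so a ring closes. The product `C[C@@H]1C=CN(c2cccnc2)C1` has a five-membered ring holding one nitrogen, and it carries no formal charges.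

That leaves you with some open questions. How close do the two ends have to come at the saddle point? How far has each bond changed by then? How high is the climb, and where does the step end?

You need one definition here: by bond order is meant the Wiberg bond order in the IAO basis, by charge the IAO charge, at B3LYP-D3(BJ)/def2-SVP. Start with the distance. The optimised saddle point has C7-C8 measuring 2.51 Å at the transition state, against C7-C8 measuring 1.56 Å at the product end of the path. And how much bond is there? You find a bond order of 0.42 for C7-C8 at the transition state. C7-C8 stands at 30% of its change in bond order. What about the three bonds being rewritten along the chain? The calculation shows a bond order of 1.49 for C9-C5, a bond order of 1.24 for N1-C7 and a bond order of 1.43 for C5-C8.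

Has charge moved at the two ends of the new bond? On the methylene end you have C7 with a charge of -0.35 e at the reactant end of the path and C7 with a charge of -0.30 e at the transition state. On the methyl-bearing end you have C8 with a charge of -0.17 e at the reactant end of the path and C8 with a charge of -0.15 e at the transition state.

So where between reactant and product are you? The transition state is early. And what shape does the route take? The path runs in one stage.

Now for the energies, where one convention applies: unless the sentence names something else, read every energy as electronic energy at ωB97M-V/def2-TZVP on geometries from B3LYP-D3(BJ)/def2-SVP in the gas phase and every barrier as measured from the reactant at its lowest located minimum. How high is the climb? In the calculation, level after level on the same structures (the saddle point and the minima on both sides, from B3LYP-D3(BJ)/def2-SVP), the barrier in electronic energy above the reactant at its lowest located minimum in the gas phase reads 9.0 kcal/mol at B3LYP-D3(BJ)/def2-SVP, 8.8 kcal/mol at M06-2X/6-311+G(d,p), 8.4 kcal/mol at PBE0-D3(BJ)/def2-TZVP, 8.2 kcal/mol at ωB97X-D/def2-SVP and 7.6 kcal/mol at ωB97M-V/def2-TZVP. And with a solvent model switched on? As computed, at B3LYP-D3(BJ)/def2-SVP, in electronic energy, the SMD (solvation model based on density) continuum model of acetonitrile in place of the gas phase moves the barrier, counted from the reactant at its lowest located minimum, by 0.5 kcal/mol: the two values count as about the same. Where does the step end? The calculation closes it with a -49.0 kcal/mol reaction energy at ωB97M-V/def2-TZVP//B3LYP-D3(BJ)/def2-SVP in the gas phase, in electronic energy, between the reactant and the product, each at its lowest located minimum.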